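The bonds to make in `c1ccc([N+:1](=[CH2:6])[O-:8])cc1.CCOC[C:9]#[CH:7]>>CCOC[C:9]1=[CH:7][CH2:6][N:1](c2ccccc2)[O:8]1` are C6-C7 and O8-C9. No drawn bond is lost outright. C6-N1 drops to a single bond. C7-C9 drops to a double bond.

Reading the left side: N1 carries the phenyl ring, the oxygen O8 and a double bond to the methylene carbon C6, with the formal plus charge on N1 and the formal minus charge on O8. In the other partner, C7 is the terminal carbon with its hydrogen, and C9 carries the ethoxymethyl group. The new bonds close a ring of five atoms in the product, running C9, C7, C6, N1, O8 and back to C9. The phenyl ring stays on N1, the ethoxymethyl group stays on C9, and neither N1 nor O8 bears a formal charge there. The step drawn here, read from left to right, is a 1,3-dipolar cycloaddition of a nitrone to an alkyne.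

At the saddle point the reacting atoms form a ring of five atoms. That saddle point and the minima on both sides were optimised at B3LYP-D3(BJ)/def2-SVP, and each other level in these notes is a single point on those geometries. What I want to pin down: how high is the barrier, how far does that number differ from level to level, and what is the reaction energy at each level? Here the level is B3LYP-D3(BJ)/def2-SVP in the gas phase, energies are told in electronic energy and a barrier is measured from the separated molecules, save where something else is named.

Shifts first, one single-point level at a time. For the first single-point level, from B3LYP-D3(BJ)/def2-SVP to B3LYP/6-31G(d)//B3LYP-D3(BJ)/def2-SVP the barrier, counted from the separated molecules, rises by 5.4 kcal/mol; both barriers are in electronic energy in the gas phase. For the second one, from B3LYP-D3(BJ)/def2-SVP to PBE0-D3(BJ)/def2-SVP//B3LYP-D3(BJ)/def2-SVP the barrier, counted from the separated molecules, falls by 1.3 kcal/mol; both barriers are in electronic energy in the gas phase.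

Now the barriers themselves, in the same sequence, beginning where the geometries were made. For the geometry's own level, the calculation comes to a barrier of 2.9 kcal/mol at B3LYP-D3(BJ)/def2-SVP in the gas phase, in electronic energy, above the separated molecules. The first single point carries a barrier of 8.3 kcal/mol at B3LYP/6-31G(d)//B3LYP-D3(BJ)/def2-SVP in the gas phase, in electronic energy, above the separated molecules. The second single point carries a barrier of 1.6 kcal/mol at PBE0-D3(BJ)/def2-SVP//B3LYP-D3(BJ)/def2-SVP in the gas phase, in electronic energy, above the separated molecules, and the same saddle point also stands at a barrier of 7.7 kcal/mol at PBE0-D3(BJ)/def2-SVP//B3LYP-D3(BJ)/def2-SVP in the gas phase, in electronic energy, above the complex of the two partners. The depth of the complex is no sharp number here: in a double-zeta basis close partners borrow each other's basis functions, and that lowers both the complex and the transition state by a few kcal/mol against the separated molecules.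

Now the reaction energies, same sequence again. The geometry's own level assigns the step a -56.7 kcal/mol reaction energy at B3LYP-D3(BJ)/def2-SVP in the gas phase, in electronic energy, between the separate, relaxed molecules of the two sides. The first single point assigns it a -51.2 kcal/mol reaction energy at B3LYP/6-31G(d)//B3LYP-D3(BJ)/def2-SVP in the gas phase, in electronic energy, between the separate, relaxed molecules of the two sides. The second single point assigns it a -64.8 kcal/mol reaction energy at PBE0-D3(BJ)/def2-SVP//B3LYP-D3(BJ)/def2-SVP in the gas phase, in electronic energy, between the separate, relaxed molecules of the two sides.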